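What happens to the atoms in this step, and what does its barrier come to in two kinds of calculation?

Start with what sits on the reacting atoms, reading the step as drawn: `CC(=O)N(C)[C@H:7](C)[CH2:5][O:1][C:3](C)=[O:4]>>C[C:3]([OH:4])=[O:1].CC(=O)N(C)[C:7](C)=[CH2:5]`. As drawn, from left to right, this step is an ester pyrolysis (syn elimination of an acid from a carboxylic or carbonic ester). Take the reactant on the left, `C[C:3](=[O:4])[O:1][CH2:5][C@@H:7](C)N(C)C(C)=O`. Its carbon C7 is a stereocentre with four different neighbours: the hydrogen H7, a methyl group, the methylene carbon C5 and an amide nitrogen. That nitrogen carries a methyl group of its own and an acetyl group, so it bears no hydrogen. C5 carries two hydrogens and the ester oxygen O1. O1 leads to the carbonyl carbon C3, which bears a methyl group and the doubly bonded oxygen O4. The molecule is an acetate ester, and the carbon holding the amide nitrogen stands next to the carbon holding the ester oxygen.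

Now the changes. The bond H7-C7 breaks, and the carbonyl oxygen O4 takes up that hydrogen as H7-O4 forms. At the other end of the ester group, C5-O1 breaks. C7-C5 rises to a double bond, O1-C3 rises to a double bond, and C3-O4 drops to a single bond. At the saddle point the reacting atoms form a ring of six atoms: C7, C5, O1, C3, O4 and H7.

The ester part comes away as acetic acid, `C[C:3](=[O:1])[OH:4]`, in which O4 now bears the former H7 and O1 is the carbonyl oxygen. The other product, `[CH2:5]=[C:7](C)N(C)C(C)=O`, is an enamide: C7 now bears the methyl group, the amide nitrogen and the new double bond to C5, and C5 is a methylene end.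

Counted from the reactant at its lowest located minimum: electronic energies, gas phase, geometries from B3LYP-D3(BJ)/def2-SVP throughout. This step's barrier is 50.5 kcal/mol at B3LYP-D3(BJ)/def2-SVP and 48.1 kcal/mol at B3LYP-D3(BJ)/def2-TZVP: it moves by -2.4 kcal/mol. Among the 151 steps of its class computed alike the median move is -1.1 kcal/mol; between -1.7 kcal/mol and 0.0 kcal/mol lie eight of ten: this step lies under the lower end of that span. A next step of this class computed alike: its barrier at B3LYP-D3(BJ)/def2-SVP plus the class's median, give or take 1.1 kcal/mol, is what to expect at B3LYP-D3(BJ)/def2-TZVP: it held in eight of ten or more of these steps. On this step itself 50.5 kcal/mol with the median added gives 49.4 kcal/mol, 1.3 kcal/mol from the 48.1 kcal/mol at B3LYP-D3(BJ)/def2-TZVP: outside that allowance; with nothing added the two barriers lie 2.4 kcal/mol apart; this step is itself among the 151 steps counted.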